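For the step drawn below, which bonds change, how long are they at the saddle point, and what is the barrier?

The step as drawn is `C(c1cc(C(C)(C)C)ccc1O)(c1cc(ccc1O)C(C)(C)C)c1c([c:9]cc(c1)C(C)(C)C)OC[CH:7]=[CH2:4]>>C(C)(C)(C)c1cc(c(O)cc1)C(c1cc(ccc1O)C(C)(C)C)c1cc(C(C)(C)C)c[c:9]2c1OC[C@H:7]2[CH2:4]`. In the reactant, C9 is the radical centre, a carbon of an aromatic ring. One ring neighbour of C9 bears an oxygen, and from that oxygen a methylene group leads to C7, which is double-bonded to the terminal carbon C4. The other ring neighbour of C9 carries a hydrogen, and the ring carbon beyond it carries a tert-butyl group. On the far side of the oxygen-bearing carbon, the ring holds a methine carbon that links two further aromatic rings, each with a hydroxyl group and a tert-butyl group.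

C7-C9 forms, and C4-C7 becomes a single bond. In the product the radical centre stands on C4.

What happens here is an attack of an aryl radical on an allyl group that makes a five-membered ring.

What do the two bonds look like at the transition state? The transition state has C7-C9 measuring 2.31 Å at the saddle and C4-C7 at 1.34 Å at the saddle point. The double bond of the reactant appears as C4-C7 at 1.32 Å at the reactant end. The ring closed in the product has a C7-C9 separation of 1.52 Å at the product end, and beside it stands C4-C7 at 1.48 Å in the path's last minimum.

What is the barrier, and where does the step end? For these energies, the scale is gas-phase free energy (1 atm, 298 K, low modes treated after Grimme), from the minimum on the reactant side. Both energies and geometries are those of the neural network potential OrbMol v2. The ring closure has a barrier of 3.1 kcal/mol. For the step as a whole there is a reaction energy that comes to -34.1 kcal/mol from start to end of the path. The barrier belongs to one starting conformer. The potential approximates ωB97M-V/def2-TZVPD.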